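Which bonds have to be made and broken, and between which labelled atoms, when this cyclobutanone comes apart in `C[Si](C)(C)O[C@H:6]1[CH2:1][C:2](=O)[CH2:9]1>>C[Si](C)(C)O[CH:6]=[CH2:9].O=[C:2]=[CH2:1]`?

The step drawn here, read from left to right, is a [2+2] cycloreversion of a cyclobutanone to a ketene and an alkene.

C1-C6 and C9-C2 are the two bonds that break, and no new bond joins atoms that were apart. C1-C2 rises to a double bond, and C6-C9 rises to a double bond. The reactant is a four-membered ring of carbons, in which C6 is joined to C1 and C9, and C2 is joined to C1 and C9 as well. C2 is the carbonyl carbon, and C1 and C9 are its two methylene neighbours. C6 bears one hydrogen and an oxygen, and that oxygen carries a trimethylsilyl group, the one substituent on the ring. One product is ketene, in which C2 stands between the carbonyl oxygen and C1, a methylene end. The other product is trimethylsilyl vinyl ether, an alkene in which C6 bears the hydrogen and the silyloxy oxygen and C9 is a methylene end.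

A solvent model enters by single points alone, on the geometries optimised in the gas phase; barriers are heights above the reactant at its lowest located minimum; the level is B3LYP-D3(BJ)/def2-SVP throughout, and the kind of energy is electronic. This step's barrier is 33.6 kcal/mol in a conductor-like polarizable continuum model of acetonitrile and 34.6 kcal/mol in the SMD (solvation model based on density) continuum model of acetonitrile; the shift with the change of model is +1.0 kcal/mol. Among the steps counted for the class, 53 in all, the median shift of the barrier is +1.1 kcal/mol; eight of ten lie between +0.8 kcal/mol and +1.4 kcal/mol; this step is one of the counted; it lies within that span. Turning to a further step of this class, the estimate of the barrier in the SMD model of acetonitrile is the value in the conductor-like model of acetonitrile plus 1.1 kcal/mol; the margin on that is 0.3 kcal/mol (so far does the span reach from its median); such a margin leaves each model's own error aside. On the present step 33.6 kcal/mol plus 1.1 kcal/mol comes out at 34.7 kcal/mol, while the SMD model of acetonitrile gives 34.6 kcal/mol, a distance of 0.1 kcal/mol, inside the margin; with nothing added the gap would be 1.0 kcal/mol.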